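I start with the bond that forms and the bond that breaks: `[Pd+:5]([c:4]1sc(N)c(C(c2ccccc2)=O)c1-c1cccc([N+](=O)[O-])c1)(<-[OH:6][B-:2]1([c:3]2ccc(cc2)F)OCCO1)<-[P:1](C(C)(C)C)(C(C)(C)C)C(C)(C)C>>[Pd:5]([c:4]1c(-c2cc(ccc2)[N+]([O-])=O)c(c(s1)N)C(c1ccccc1)=O)([c:3]1ccc(cc1)F)(<-[OH:6][B:2]1OCCO1)<-[P:1](C(C)(C)C)(C(C)(C)C)C(C)(C)C`. The bond Pd5-C3 is completed, and C3-B2 is lost. The step is the transmetalation of an aryl boronate to palladium. Every value has one origin. The origin of the coordinates and energies is the neural network potential OrbMol v2. Pd5 carries P1, the thiophene carbon C4 and the hydroxyl oxygen O6. P1 belongs to tri-tert-butylphosphine. The thiophene ring also holds an amino group, a benzoyl group and a nitrophenyl ring. Now boron. B2 carries the fluorophenyl carbon C3, O6 and both oxygens of a five-membered ring. C3 already touches Pd5 at the start, though the drawing shows no bond between the two.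

The forecaster saw a cationic three-coordinate palladium with C3 already leaning into the vacant site opposite the phosphine, which preorganised the four-membered ring through O6 and B2. Only a shift of C3 from a loose pi-type contact to a true sigma bond seemed needed, with every ligand staying in place. The anionic boron made the aryl group a good nucleophile and the cationic metal was strongly electrophilic, while ring strain and crowding led the forecaster to a modest barrier. The saddle point was placed early to middle, with the new metal-carbon bond well advanced. The forecaster counted the end of charge separation, a strong metal-aryl bond and oxygen donation to boron against a weakly held O6 and a crowded pair of aryl groups, and called the step clearly downhill.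

Now I open the calculation. The potential was trained to match ωB97M-V in def2-TZVPD. I watch C3 arrive. Pd5-C3 moves from 2.33 Å through 2.13 Å in the transition state to 2.02 Å. The guess for the forming bond at the transition state, 2.20 Å, came out 0.07 Å too long. Then I turn to the other side of C3. C3-B2 is 1.64 Å before the step and 1.94 Å in the transition state. For the breaking bond at the transition state the guess was 1.90 Å, 0.04 Å too short. Next I place the ligands around the metal. At the saddle point C3 stands opposite P1, and O6 opposite C4. The angle C4-Pd5-C3 moves from 97° through 87° at the transition state to 80°. I check each remaining link in turn. At the transition state Pd5-P1 comes to 2.43 Å; it is 2.38 Å before the step and 2.53 Å after the step. Before the step Pd5-C4 is 1.98 Å, at the transition state 1.97 Å, after the step 1.98 Å. Pd5-O6 is 2.13 Å before the step and 2.18 Å at the saddle point. B2-O6 moves from 1.56 Å before the step to 1.47 Å in the transition structure and to 1.39 Å after the step. Now the energies. The measure is gas-phase electronic energy, from the first minimum. I read a barrier of 6.2 kcal/mol. A single starting conformer stands behind the barrier. The guess for the barrier, 10.0 kcal/mol, turned out 3.8 kcal/mol too high. The second minimum sits 6.2 kcal/mol below the first. The same profile gives a barrier of 12.4 kcal/mol for the way back. For the end minus the start the guess was -14.0 kcal/mol, 7.8 kcal/mol too low. This is a single step of the cycle, from a complex treated as already formed.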